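Start from the drawing: `C[CH:6]=[N+:4]=[N-:2].C1COC([C:1]#[CH:3])O1>>C[C@H:6]1[N:4]=[N:2][C:1](C2OCCO2)=[CH:3]1`. On the diazo side, C6 carries a methyl group and one hydrogen and is bonded to N4, which is bonded to the terminal N2. In the drawing N4 has the formal plus charge and N2 the formal minus charge. On the alkyne side, C3 is the end carbon with its hydrogen. C1 carries a five-membered ring with two oxygen atoms, attached through the ring carbon that sits between those oxygens. As drawn, from left to right, this step is a 1,3-dipolar cycloaddition of a diazo compound to an alkyne.

Two bonds form, C6-C3 and N2-C1, and the product has a new ring made of C6, N4, N2, C1 and C3. There C6 keeps its methyl group and hydrogen, C1 keeps its oxygen ring, and neither nitrogen has a formal charge. C6-N4 drops to a single bond. C3-C1 is drawn triple in the alkyne and double in the product. At the saddle point the reacting atoms form a ring of five atoms. That saddle point and the minima on both sides were optimised at B3LYP-D3(BJ)/def2-SVP, and every other level here is a single point on those structures.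

Open questions for me: how high is the barrier at each level, and how far does each number sit from the one at the geometry's own level? Energies are given in electronic energy at B3LYP-D3(BJ)/def2-SVP in the gas phase and a barrier is counted from the complex of the two partners, unless something else is named. Computed at the geometry's own level, the step has a 15.5 kcal/mol barrier at B3LYP-D3(BJ)/def2-SVP in the gas phase, in electronic energy, above the complex of the two partners. Next, with the other basis set, the calculation gives a 13.9 kcal/mol barrier at B3LYP-D3(BJ)/6-31G(d)//B3LYP-D3(BJ)/def2-SVP in the gas phase, in electronic energy, above the complex of the two partners. The other functional name on that basis set comes out with a 16.0 kcal/mol barrier at M06-2X/6-31G(d)//B3LYP-D3(BJ)/def2-SVP in the gas phase, in electronic energy, above the complex of the two partners.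

Now the reaction energies, in the same order of levels. The step starts with a -52.8 kcal/mol reaction energy at B3LYP-D3(BJ)/def2-SVP in the gas phase, in electronic energy, between the minima at the two ends of the path. The next single point brings a -56.6 kcal/mol reaction energy at B3LYP-D3(BJ)/6-31G(d)//B3LYP-D3(BJ)/def2-SVP in the gas phase, in electronic energy, between the minima at the two ends of the path. The last one brings a -59.1 kcal/mol reaction energy at M06-2X/6-31G(d)//B3LYP-D3(BJ)/def2-SVP in the gas phase, in electronic energy, between the minima at the two ends of the path.

Back to the barrier, for the shifts against the geometry's own level. Set against B3LYP-D3(BJ)/def2-SVP, B3LYP-D3(BJ)/6-31G(d)//B3LYP-D3(BJ)/def2-SVP lowers the barrier, counted from the complex of the two partners, by 1.6 kcal/mol; both barriers are in electronic energy in the gas phase. For the remaining level, set against B3LYP-D3(BJ)/def2-SVP, M06-2X/6-31G(d)//B3LYP-D3(BJ)/def2-SVP moves the barrier, counted from the complex of the two partners, by 0.5 kcal/mol: the two values count as about the same; both barriers are in electronic energy in the gas phase.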